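`C[NH:6][C:9](=[O:4])[CH:8](N)[C:2]#N`

Which of the bonds N6-C2, C8-C2, N6-C9 and C8-C9 have to be made or broken in `C[NH:6][C:9](=[O:4])[CH:8](N)[C:2]#N>>N[CH:8]=[C:9]=[O:4].C[NH:6][C:2]#N`? The class of this step gathers steps that start from one molecule, drawn from two public data sets and recomputed at one level, in each of which, as here, a carbon-nitrogen bond forms, a carbon-carbon bond breaks, a carbon-nitrogen bond breaks and a carbon-carbon single bond becomes a double bond. The class takes in which changing bonds share an atom and leaves out all else in a structure; in size the members go up to 10 non-hydrogen atoms.

What is the starting molecule? It is an amide. C9 is the carbonyl carbon: it carries O4 as its oxygen, N6 as the amide nitrogen, and C8. N6 bears a methyl group and one hydrogen. C8 bears an amino group, one hydrogen and C2, the carbon of a cyano group.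

Which atoms does each change join or part? N6-C9 breaks and parts the amide nitrogen from the carbonyl carbon. C8-C2 breaks and parts the cyano carbon from C8. N6-C2 forms between these two atoms. C8-C9, single in the amide, rises to a double bond.

What do the reacting atoms make at the saddle point? Four of the five labelled atoms form a ring there: N6, C2, C8 and C9. O4 lies outside it.

What comes out? Two molecules. One is `N[CH:8]=[C:9]=[O:4]`, a ketene, in which C9 bears two double bonds, to C8 and to O4. The other is `C[NH:6][C:2]#N`, a cyanamide, in which the cyano carbon C2 bears N6.

In this class one molecule passes through the saddle point; its barriers here are measured from the minimum at the reactant end of the path, at B3LYP-D3(BJ)/def2-SVP, gas phase, on that level's own geometries and harmonic frequencies. At absolute zero the vibrations still hold energy, the zero-point energy; its change up to the saddle point corrects the electronic barrier. For this step the calculation gives 82.1 kcal/mol in electronic energy and 80.0 kcal/mol with zero-point energy: its correction is -2.1 kcal/mol. Counted over 387 of the class's steps, the correction has a median of -2.6 kcal/mol; the middle four fifths reach from -3.4 kcal/mol to -1.6 kcal/mol; the step told here lies inside that range. For a further step of the class: its electronic barrier less 2.6 kcal/mol, margin 1.0 kcal/mol: enough in at least four of five counted steps. Checked on this step itself: 79.5 kcal/mol from the rule, 80.0 kcal/mol from the calculation, a distance of 0.5 kcal/mol, inside the margin.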